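`COC(OC)[C:2]1=[CH:5][C@@H:1](C)[N:4]=[N:7][CH2:9]1>>COC(OC)[C:2](/[CH:5]=[CH:1]\C)=[CH2:9].[N:4]#[N:7]`

`C[C@@H:1]1[CH:5]=[C:2](c2ccccn2)[CH2:9][N:7]=[N:4]1>>C/[CH:1]=[CH:5]\[C:2](c1ccccn1)=[CH2:9].[N:7]#[N:4]`

The two reactions drawn here belong to one class: read from left to right, each is a retro-Diels-Alder loss of dinitrogen from a 3,6-dihydropyridazine to a diene.

What stays the same in both reactions is the ring and the bond changes in it. The dimethoxymethyl member and the 2-pyridyl member each start from a six-membered ring of four carbons and two nitrogens, holding one nitrogen-nitrogen double bond and one carbon-carbon double bond. Around the ring: C1 carries a methyl group and a hydrogen and is bonded to N4, N4 is double-bonded to N7, N7 is bonded to the methylene carbon C9, C9 is bonded to C2, C2 is double-bonded to C5, and C5 closes the ring to C1. C1-N4 and C9-N7 break, and no bond forms between atoms that start out unbonded. C5-C2 drops to a single bond, C1-C5 rises to a double bond, C2-C9 rises to a double bond, and N7-N4 rises to a triple bond. The products are dinitrogen and an open-chain diene. The one changed group sits on C2: a carbon bearing two methoxy groups and a hydrogen in the dimethoxymethyl member, a pyridine ring joined through the carbon next to its nitrogen in the 2-pyridyl member. C2 keeps all its neighbours and is directly bonded to C9, an atom that loses a bond.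

Both members' barriers are counted from the reactant at its lowest located minimum; the geometries come from B3LYP-D3(BJ)/def2-SVP for both kinds of energy, the harmonic frequencies from the same level; the numbers compared are barriers at B3LYP-D3(BJ)/def2-SVP in the gas phase; no lower barrier is named where the two lie within 1.0 kcal/mol; a free energy here means 298.15 K and an ideal gas at 1 atm for every molecule.

In electronic energy one finds a barrier of 13.7 kcal/mol for the dimethoxymethyl member and of 14.8 kcal/mol for the 2-pyridyl member: the two lie 1.1 kcal/mol apart, and the dimethoxymethyl member has the lower barrier.

In free energy the barrier is 12.0 kcal/mol for the dimethoxymethyl member and 13.0 kcal/mol for the 2-pyridyl member: the two lie 1.0 kcal/mol apart, too close to call.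

With the change of the kind of energy the dimethoxymethyl member's barrier moves by -1.7 kcal/mol and the 2-pyridyl member's by -1.8 kcal/mol; taken as the 2-pyridyl member's barrier less the dimethoxymethyl member's, the gap is +1.1 kcal/mol in electronic energy and +1.0 kcal/mol in free energy, a move of 0.1 kcal/mol.

With 315 pairs of 253 reactions of this class counted, 1.8 kcal/mol is the median size of a barrier's move and 0.4 kcal/mol that of a gap's; eight of ten gaps move by 0.7 kcal/mol or less; among the 144 pairs with a called gap in electronic energy the order is the same in free energy for 120, the other way round for none and too close to call for 24; this pair is among those counted.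

Should a further pair of this class come up, what the gap is in electronic energy serves as the estimate in free energy, and eight of ten stay within 0.7 kcal/mol of that; a single barrier is another matter: its median move, 1.8 kcal/mol, is at least twice the gap's, 0.4 kcal/mol; none of these numbers says how accurate the harmonic treatment is.

This pair's gap moves by 0.1 kcal/mol, within the allowance of 0.7 kcal/mol; the order of the two is called in electronic energy and too close to call in free energy.

How often such an estimate holds was counted on some computed cases of the class; for further cases it may hold less often.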